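`CC(C)=[S:6].FC(F)(F)[C:9](=[O:8])[O:3][OH:2]`

Start with what sits on the reacting atoms. The sulfur S6 is doubly bonded to a carbon that carries two methyl groups. In the other molecule, C9 carries a trifluoromethyl group, a double bond to O8 and a single bond to O3. O3 is joined to O2, and O2 carries H2, so you are looking at a peroxide bond with a hydroxyl hydrogen at its far end. Written out with its labels, the reaction is `CC(C)=[S:6].FC(F)(F)[C:9](=[O:8])[O:3][OH:2]>>CC(C)=[S:6]=[O:2].FC(F)(F)[C:9]([OH:8])=[O:3]`.

As drawn, from left to right, this step is an oxidation of a thiocarbonyl compound at sulfur to a sulfine (a thiocarbonyl oxide) by a peracid.

Which bonds must change? S6-O2 forms and H2-O8 forms, while O2-H2 breaks and O2-O3 breaks. As drawn, O3-C9 rises to a double bond and C9-O8 drops to a single bond.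

What would you expect from these structures alone? The forecaster reasoned that a soft, polarizable sulfur would attack O2 along the axis of the weak peroxide bond. The forecaster thought that the trifluoromethyl group would make O2 more electrophilic and O3 a better leaving group. The forecaster inferred that so electron-poor a peracid should ease the barrier. The forecaster pictured S6-O2 and O2-O3 as coupled, so the two bonds should change together. The forecaster argued that a strongly exothermic step should have an early transition state. It expected a single stage through one saddle, with no hidden plateau.

Now walk along the path. What follows is electronic energy at B3LYP-D3(BJ)/def2-SVP in the gas phase, with each barrier counted from the complex of the two partners, wherever nothing else is named. By bond order is meant the Wiberg bond order in the IAO basis, by charge the IAO charge.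

Begin with the distance from S6 to O2: 2% of the way along the stretch of the path in which the bonds change, the electronic energy at B3LYP-D3(BJ)/def2-SVP in the gas phase lies 9.8 kcal/mol above the complex of the two partners; S6-O2 measures 2.54 Å (bond order 0.14), H2-O8 measures 1.91 Å (0.06), O2-H2 measures 0.99 Å (0.77), O2-O3 measures 1.53 Å (0.83).

Where does the transition state lie? 23% of the stretch of the path in which the bonds change lies before the transition state.

How high is that saddle? One answer is a barrier that comes to 18.0 kcal/mol in electronic energy above the complex of the two partners at ωB97M-V/def2-TZVP//B3LYP-D3(BJ)/def2-SVP in the gas phase. The path's own profile gives a barrier that comes to 11.9 kcal/mol in electronic energy above the complex of the two partners at B3LYP-D3(BJ)/def2-SVP in the gas phase. The blind forecast of 11.0 kcal/mol for the barrier in electronic energy above the complex of the two partners at B3LYP-D3(BJ)/def2-SVP in the gas phase turned out 0.9 kcal/mol too low, which counts as a hit.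

As for the position of the saddle, the blind forecast that the transition state would be early holds: judged by how far the bond changes have come at the transition state, 18% on average (under 40% early, over 60% late), the transition state is early; the per cent of the stretch says where it lies on the way, which is another measure.

Do the bonds change together, or one after the other? Along the path S6-O2 changes before O2-H2, and along the path O2-O3 changes before O2-H2. On the sequence, the blind forecast that the two bonds would change together along the path is left without a verdict here. The forecast that the path would run in one stage holds: along the path the bonds change in one stage.

And what of the hydrogen? Along the path H2-O8 and O2-H2 change together. Now look at H2, O2 and O8: 99% of the way along the stretch of the path in which the bonds change, the electronic energy at B3LYP-D3(BJ)/def2-SVP in the gas phase lies 25.0 kcal/mol below the complex of the two partners; S6-O2 measures 1.57 Å (bond order 1.12), H2-O8 measures 1.16 Å (0.59), O2-H2 measures 1.47 Å (0.25), O2-O3 measures 2.41 Å (0.01).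

From the point at 99% of that stretch the energy has 25.9 kcal/mol yet to fall to the minimum at the product end of the path. The calculation gives a reaction energy that comes to -50.9 kcal/mol in electronic energy between the minima at the two ends of the path at B3LYP-D3(BJ)/def2-SVP in the gas phase. The def2-SVP basis is too small for the bonds of oxidised sulfur. On the same geometries the more reliable ωB97M-V/def2-TZVP gives this step a reaction energy of -60.9 kcal/mol.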